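`C=C/[CH:5]=[N+:7](/C)[CH2-:9].CC[C:3]#[CH:8]>>C=C[C@H:5]1[N:7](C)[CH2:9][C:3](CC)=[CH:8]1`

`C=C/[CH:5]=[N+:7](/C)[CH2-:9].CO[C:3]#[CH:8]>>C=C[C@H:5]1[N:7](C)[CH2:9][C:3](OC)=[CH:8]1`

The pair shown is made of two reactions of a single class: from left to right as drawn, a 1,3-dipolar cycloaddition of an azomethine ylide to an alkyne each time.

In both the ethyl member and the methoxy member, the left-hand side holds the same azomethine ylide: C5 double-bonded to the positively charged N7, and N7 bonded to the negatively charged methylene carbon C9. Its partner is a terminal alkyne, with C3 triple-bonded to C8 and a hydrogen on C8. The right-hand side of each reaction is one neutral molecule, a five-membered ring of C5, N7, C9, C3 and C8, with both formal charges gone. Note for later: two bonds form, C5-C8 and C9-C3. No bond is gone outright in the drawing. C5-N7 drops to a single bond, and C3-C8 is triple on the left and double on the right. The one changed group: the ethyl member has an ethyl group on C3, attached through carbon, and the methoxy member has a methoxy group on C3, attached through oxygen. So the group sits directly on an atom whose bonds change. On the left that atom is the substituted alkyne carbon; on the right it is the ring carbon holding the new C9-C3 bond and the double bond to C8.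

The four numbers rest on the structures optimised at B3LYP-D3(BJ)/def2-SVP; both reaction energies are defined alike: the difference between the separate, relaxed molecules of the two sides, with the left-hand side subtracted; the reaction energies compared are electronic ones, for the gas phase; lower means more negative or less positive, and a lower member is named only where the two differ by more than 1.0 kcal/mol.

Taken at B3LYP-D3(BJ)/def2-SVP, the reaction energy is -76.8 kcal/mol in the ethyl member's case and -87.5 kcal/mol in the methoxy member's; the difference comes to 10.7 kcal/mol, and the lower value belongs to the methoxy member.

For the reaction energy at B3LYP-D3(BJ)/def2-TZVP the calculation returns -69.5 kcal/mol for the ethyl member and -80.6 kcal/mol for the methoxy member; the difference comes to 11.1 kcal/mol, and the lower value belongs to the methoxy member.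

The difference, the methoxy member's reaction energy less the ethyl member's, is what a formal exchange would cost or give: the methoxy member's reaction forwards together with the ethyl member's backwards.

From B3LYP-D3(BJ)/def2-SVP to B3LYP-D3(BJ)/def2-TZVP, +7.3 kcal/mol is the shift of the ethyl member's reaction energy and +6.9 kcal/mol that of the methoxy member's; the difference was -10.7 kcal/mol and becomes -11.1 kcal/mol: a change of 0.4 kcal/mol.

The count for this class covers 545 pairs built from 374 reactions: signs aside, the median is 7.3 kcal/mol for a reaction energy's shift and 0.5 kcal/mol for a difference's change, and 0.9 kcal/mol bounds the change in eight pairs out of ten; for the 468 pairs that can be ranked at B3LYP-D3(BJ)/def2-SVP, the ranking at B3LYP-D3(BJ)/def2-TZVP is the same in 448, reversed in none and too close to call in 20; this pair was itself counted.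

In the case of one more pair from this class, the difference at B3LYP-D3(BJ)/def2-TZVP can be put equal to the one at B3LYP-D3(BJ)/def2-SVP, a rule that is off by 0.9 kcal/mol or less eight times out of ten; of the 468 ranked pairs the ranking survives in 448; the 0.5 kcal/mol of a difference compares with 7.3 kcal/mol for a reaction energy on its own: at least double; the accuracy of either level is not what these counts test.

This pair: a change of 0.4 kcal/mol in the difference, within the 0.9 kcal/mol that covers eight pairs in ten; the ranking is the same both times: the methoxy member lies lower at B3LYP-D3(BJ)/def2-SVP and at B3LYP-D3(BJ)/def2-TZVP.

How often such an estimate holds was counted on some computed cases of the class; for further cases it may hold less often.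

With the geometries unchanged, a better level, ωB97M-V/def2-TZVP, gives reaction energies of -81.7 kcal/mol for the ethyl member and -93.3 kcal/mol for the methoxy member.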